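What can be read off the drawings before anything is computed? Both reactions use the same dienophile, `C/[CH:2]=[CH:9]/C#N`, in which C9 bears a cyano group and C2 bears a methyl group. The diene is `[CH2:4]=[CH:8][C:5](=[CH2:3])OC` in the methoxy member and `[CH2:4]=[CH:8][C:5](=[CH2:3])C#N` in the cyano member, and the two dienes differ only in the group on C5. C5 forms no new bond. It stands next to C3, one end of the diene, and two bonds from C4, the other end. C3-C2 forms and C4-C9 forms, and the reacting atoms form a ring of six atoms, on an exo path in both members. C8-C5 rises to a double bond. C5-C3 drops to a single bond, C4-C8 drops to a single bond, and C9-C2 drops to a single bond.

What should a change on C5 do to the barrier? The forecaster reasoned that the cyano group of the dienophile called for an electron-rich diene. It thought that a methoxy group on C5 would donate electron density and narrow the orbital gap between the partners. It argued that a cyano group on C5 would withdraw density and widen that gap. The forecaster expected the methoxy member to have the lower barrier and guessed a figure for the gap.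

Unless something else is named, an energy here is an electronic energy at ωB97M-V/def2-TZVP on geometries from B3LYP-D3(BJ)/def2-SVP in the gas phase, and a barrier is counted from the separated molecules. The blind forecast that the methoxy member would have the lower barrier does not hold: the barrier in electronic energy above the separated molecules at ωB97M-V/def2-TZVP//B3LYP-D3(BJ)/def2-SVP in the gas phase for the cyano member, 19.9 kcal/mol, is lower than that for the methoxy member, 21.4 kcal/mol. On the size of the gap, the blind forecast of 5.0 kcal/mol for the gap by which the methoxy member would lie below the other, both barriers taken in electronic energy above the separated molecules at ωB97M-V/def2-TZVP//B3LYP-D3(BJ)/def2-SVP in the gas phase, came out 6.5 kcal/mol too large.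

What separates the two members, then? In the calculation, the barrier in electronic energy above the separated molecules at ωB97M-V/def2-TZVP//B3LYP-D3(BJ)/def2-SVP in the gas phase of the cyano member lies 1.5 kcal/mol below that of the methoxy member.

That figure alone says nothing about the structures, so the transition states need a look. For these, bond orders are Wiberg bond orders in the IAO basis and charges are IAO charges, at B3LYP-D3(BJ)/def2-SVP. C3 is the diene end next to the changed group, and C3-C2 is the bond to ask about. How does it stand against C4-C9 in each member? At the transition state of the methoxy member, C4-C9 is less advanced than C3-C2, and at the transition state of the cyano member, C3-C2 is further along than C4-C9.

Where on the path does the saddle point lie? The transition state is early in both members. What else has to be checked across the pair? The two members are about the same in the mean share of their change in bond order that the two forming bonds have made, the charge on C4, the charge on C2 and the synchronicity, all at the transition state.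

Where does the step end? The reaction energy in electronic energy between the separate, relaxed molecules of the two sides at ωB97M-V/def2-TZVP//B3LYP-D3(BJ)/def2-SVP in the gas phase for the methoxy member, -46.4 kcal/mol, and that for the cyano member, -46.8 kcal/mol, are about the same.

That leaves the charges on two reacting atoms. C3 carries the first question, standing beside the changed group. The charge on C3 at the transition state of the methoxy member, -0.32 e, is more negative than that at the transition state of the cyano member, -0.23 e. C9 belongs to the dienophile and bears its cyano group. The charge on C9 at the transition state of the methoxy member, -0.24 e, is more negative than that at the transition state of the cyano member, -0.19 e.

Does the charge on C3 go along with the barrier in this pair?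

In this pair the lower barrier in electronic energy above the separated molecules at ωB97M-V/def2-TZVP//B3LYP-D3(BJ)/def2-SVP in the gas phase goes with the less negative charge on C3 at the transition state.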